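`CCC[CH2:3][OH:5].C[C:6](CC(F)F)=[O:1]`

Question: how high is the barrier of the step below, and how does that number depend on the kind of energy quoted?

C3 carries a propyl chain, the hydroxyl oxygen O5 with its hydrogen H5, and the hydrogen H3. C6 carries a methyl group, a methylene group leading on to a carbon with two fluorines, and the doubly bound oxygen O1. The reaction as drawn is `CCC[CH2:3][OH:5].C[C:6](CC(F)F)=[O:1]>>CCC[CH:3]=[O:5].C[C@@H:6](CC(F)F)[OH:1]`. The step drawn here, read from left to right, is an uncatalysed transfer of two hydrogens from an alcohol to a carbonyl group. H3 passes from C3 to C6, and H5 passes from O5 to O1. So H3-C3 and O5-H5 break, while H3-C6 and H5-O1 form. C3-O5 rises to a double bond, and C6-O1 drops to a single bond.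

Two questions are open. How high does the saddle point of this step stand above the two separated molecules? And what becomes of that height as one goes from the bare electronic energy through the other kinds of energy?

For the answer, the level is ωB97M-V/def2-TZVP//B3LYP-D3(BJ)/def2-SVP in the gas phase, the energies are given in electronic energy and a barrier is counted from the separated molecules, unless something else is named. For this step the calculation finds a barrier of 29.1 kcal/mol in electronic energy above the separated molecules at ωB97M-V/def2-TZVP//B3LYP-D3(BJ)/def2-SVP in the gas phase.

What do the vibrations of the molecules and of the saddle point do to this number? They bring the step to a barrier of 26.4 kcal/mol in electronic energy with zero-point energy above the separated molecules at ωB97M-V/def2-TZVP//B3LYP-D3(BJ)/def2-SVP in the gas phase. And once thermal terms enter as well? The step then has a barrier of 25.6 kcal/mol in enthalpy above the separated molecules at ωB97M-V/def2-TZVP//B3LYP-D3(BJ)/def2-SVP in the gas phase.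

The free energy of activation is the enthalpy of activation minus the temperature times the entropy of activation, taken for a stated standard state. For this saddle point the calculation arrives at a barrier of 39.1 kcal/mol in free energy (harmonic, 1 atm) above the separated molecules at ωB97M-V/def2-TZVP//B3LYP-D3(BJ)/def2-SVP in the gas phase.

What does the treatment of the low vibrational modes change? The step comes out with a barrier of 40.0 kcal/mol in free energy (low modes after Grimme, 1 atm) above the separated molecules at ωB97M-V/def2-TZVP//B3LYP-D3(BJ)/def2-SVP in the gas phase.

The standard state is the remaining choice. For the harmonic treatment, the new standard state brings a barrier of 37.2 kcal/mol in free energy (harmonic, 1 M) above the separated molecules at ωB97M-V/def2-TZVP//B3LYP-D3(BJ)/def2-SVP in the gas phase. For the treatment of the low modes, the same choice brings a barrier of 38.1 kcal/mol in free energy (low modes after Grimme, 1 M) above the separated molecules at ωB97M-V/def2-TZVP//B3LYP-D3(BJ)/def2-SVP in the gas phase.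

Where does the step lead?

The path shows a 0.9 kcal/mol reaction energy in electronic energy between the minima at the two ends of the path at B3LYP-D3(BJ)/def2-SVP in the gas phase.

The path has a 1.8 kcal/mol reaction energy in electronic energy between the minima at the two ends of the path at ωB97M-V/def2-TZVP//B3LYP-D3(BJ)/def2-SVP in the gas phase.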